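`F[C:8](=[CH2:4])[CH:6]=[O:1].CCO[CH:5]=[CH2:3]`

Same in both reactions: the partner `CCO[CH:5]=[CH2:3]`, with the ethoxy group on C5 and a methylene end at C3, and the chain C4, C8, C6, O1 on the other molecule. C4-C5 forms and O1-C3 forms. C5-C3 drops to a single bond, C6-O1 drops to a single bond, C4-C8 drops to a single bond and C8-C6 rises to a double bond. The product is a ring of six atoms. At the transition state of each reaction the reacting atoms form a ring of six atoms, endo.

One thing differs: the group on C8. The fluoro member starts from `F[C:8](=[CH2:4])[CH:6]=[O:1]`, the bromo member from `Br[C:8](=[CH2:4])[CH:6]=[O:1]`. C8 forms no new bond of its own, but it is an atom of the chain and stands next to C4, one end of a new bond. It also keeps its group all the way into the product.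

What does the swap do to the barrier? How far has each new bond come in each member? Where does the step end?

Energies are given in electronic energy at ωB97M-V/def2-TZVP//B3LYP-D3(BJ)/def2-SVP in the gas phase, unless something else is named, and a barrier is counted from the separated molecules. For the swap itself, going from the bromo member to the fluoro member raises the barrier in electronic energy above the separated molecules at ωB97M-V/def2-TZVP//B3LYP-D3(BJ)/def2-SVP in the gas phase by 3.8 kcal/mol, from 28.8 kcal/mol to 32.6 kcal/mol.

Now the two transition states. Bond orders are Wiberg bond orders in the IAO basis, at B3LYP-D3(BJ)/def2-SVP. C4 is bonded to C8. The bond to ask about next is C4-C5. For its distance, C4-C5 at the transition state of the fluoro member, 1.99 Å, is shorter than that bond at the transition state of the bromo member, 2.08 Å. As for progress, C4-C5 has made 46% of its change in bond order at the transition state of the bromo member, and C4-C5 has made 51% of its change in bond order at the transition state of the fluoro member.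

O1 sits two bonds from C8, through C6, and C3 belongs to the partner. The other new bond is O1-C3. Here O1-C3 at the transition state of the fluoro member, 2.10 Å, is longer than that bond at the transition state of the bromo member, 2.05 Å, and the share of its change in bond order that O1-C3 has made at the transition state of the bromo member, 39%, and that at the transition state of the fluoro member, 37%, are about the same.

For the position along the path, the transition state is central in both members. At the product end of the step, the reaction energy in electronic energy between the separate, relaxed molecules of the two sides at ωB97M-V/def2-TZVP//B3LYP-D3(BJ)/def2-SVP in the gas phase for the fluoro member, -25.4 kcal/mol, is higher than that for the bromo member, -27.7 kcal/mol. Back to the barriers at the geometry's own level: the barrier in electronic energy above the separated molecules at B3LYP-D3(BJ)/def2-SVP in the gas phase for the bromo member, 21.3 kcal/mol, is lower than that for the fluoro member, 24.8 kcal/mol.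

Does the C4-C5 distance go along with the barrier here?

In this pair the lower barrier in electronic energy above the separated molecules at ωB97M-V/def2-TZVP//B3LYP-D3(BJ)/def2-SVP in the gas phase goes with the longer C4-C5 distance at the transition state.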